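The starting material, `CO[C@H]1C=C(C2CC2)C1=O`, is a four-membered ring that holds a ketone and one carbon-carbon double bond. With labels it reads `CO[C@H:3]1[CH:4]=[C:6](C2CC2)[C:2]1=O`. C2 is the ketone carbon. Its ring neighbour C3 carries a methoxy group and a hydrogen, and it is a stereocentre. C4 carries only a hydrogen and is doubly bonded to C6. C6 carries the cyclopropyl group and closes the ring by its bond to C2. The methoxy group and the cyclopropyl group therefore sit on the two ring carbons attached to the ketone carbon.

The list of bonds that change is the same for both paths. C2-C3 breaks. C2-C6 rises to a double bond, C4-C3 rises to a double bond, and C6-C4 drops to a single bond. The ring is gone, C2 becomes the central carbon of a ketene, and the methoxy group now stands on a new alkene.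

The fork lies in the shape of that alkene. One path gives the Z-alkene, `CO/[CH:3]=[CH:4]\[C:6](=[C:2]=O)C1CC1`, with the methoxy group and C6 on the same side of C4-C3. The other gives the E-alkene, `CO/C=C/C(=C=O)C1CC1`, with those two on opposite sides. In full, the two changes are `CO[C@H:3]1[CH:4]=[C:6](C2CC2)[C:2]1=O>>CO/[CH:3]=[CH:4]\[C:6](C1CC1)=[C:2]=O` and `CO[C@H:3]1[CH:4]=[C:6](C2CC2)[C:2]1=O>>CO/[CH:3]=[CH:4]/[C:6](C1CC1)=[C:2]=O`.

What should tell the two paths apart? The forecaster reasoned that the ring would unfold with both ends of the breaking bond turning in the same sense. It reasoned that the methoxy group would turn inward on the Z-alkene path and outward on the E-alkene path. To the forecaster, the group on C3 was the deciding factor. The forecaster thought that the oxygen lone pairs would make the methoxy group a strong donor. It expected a repulsive overlap between a lone pair and the inner lobe of the breaking bond on inward turning. Outward turning should avoid that repulsion and let the lone pair help the electron-poor part of the transition state. The forecaster also thought that inward turning would bring the methoxy oxygen close to the ketene carbon and the cyclopropyl group. The forecaster judged that the E-alkene path would have the lower barrier, and it also guessed a size for the gap.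

The level is ωB97M-V/def2-TZVP//B3LYP-D3(BJ)/def2-SVP in the gas phase and the energies are given in electronic energy, unless something else is named; a barrier is counted from the reactant at its lowest located minimum. The blind forecast that the E-alkene path would have the lower barrier holds: the barrier in electronic energy above the reactant at its lowest located minimum at ωB97M-V/def2-TZVP//B3LYP-D3(BJ)/def2-SVP in the gas phase on the Z-alkene path, 38.2 kcal/mol, is higher than that on the E-alkene path, 26.6 kcal/mol. On the size of the gap, the blind forecast of 5.0 kcal/mol for the gap by which the E-alkene path would lie below the other, both barriers taken in electronic energy above the reactant at its lowest located minimum at ωB97M-V/def2-TZVP//B3LYP-D3(BJ)/def2-SVP in the gas phase, came out 6.6 kcal/mol too small.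

The E-alkene path is favoured over the Z-alkene path, of the paths computed. Between the two transition states, the barrier in electronic energy above the reactant at its lowest located minimum at ωB97M-V/def2-TZVP//B3LYP-D3(BJ)/def2-SVP in the gas phase of the Z-alkene path lies 11.6 kcal/mol above that of the E-alkene path.

How far has the bond that must go come at each saddle point? The bond orders are of Wiberg's kind, in the IAO basis, at B3LYP-D3(BJ)/def2-SVP. For the breaking bond, the share of its change in bond order that C2-C3 has made at the E-alkene transition state, 56%, and that at the Z-alkene transition state, 57%, are about the same. And where do the saddle points stand on their paths? The transition state is central in both paths.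

Now the two ketenes, set against the starting ring. The reaction energy in electronic energy between the separate, relaxed molecules of the two sides at ωB97M-V/def2-TZVP//B3LYP-D3(BJ)/def2-SVP in the gas phase on the E-alkene path, -1.7 kcal/mol, and that on the Z-alkene path, -1.6 kcal/mol, are about the same.

The two barriers also have a second reading, where the barrier in electronic energy above the reactant at its lowest located minimum at B3LYP-D3(BJ)/def2-SVP in the gas phase on the Z-alkene path, 32.9 kcal/mol, is higher than that on the E-alkene path, 22.3 kcal/mol.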